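One group changes, and I start there. In `C[CH:7]=[O:5]` the carbonyl carbon C7 carries a methyl group. In `O=CO` the same carbon carries a hydroxy group. The other reactant, `C/C=C\N`, is identical in both reactions. I write the methyl case out in full: `C[CH:7]=[O:5].C/[CH:6]=[CH:1]\N>>C[C@H:7]1[O:5][C@@H:1](N)[C@H:6]1C`.

Where does the varied group sit? It sits directly on C7, and C7 is a reacting atom. C7-C6 forms. O5-C1 forms. The four atoms C7, O5, C1 and C6 close a ring of four. In the drawing, C1-C6 drops to a single bond. C7-O5 drops to a single bond too. The change is on an atom that takes up a new bond and that is also joined to O5.

My questions are these. How high is the climb in each member? Which of the two new bonds has come further at the saddle point? Does the exchange of groups alter that? Where does each step end?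

I need energies now, and the convention comes with them: the level is ωB97M-V/def2-TZVP//B3LYP-D3(BJ)/def2-SVP in the gas phase and the energies are given in electronic energy, unless something else is named; a barrier is counted from the complex of the two partners. The calculation gives the effect of the exchange directly: from the methyl member to the hydroxy member the barrier in electronic energy above the complex of the two partners at ωB97M-V/def2-TZVP//B3LYP-D3(BJ)/def2-SVP in the gas phase goes up by 3.3 kcal/mol, from 36.4 kcal/mol to 39.7 kcal/mol.

Now the transition states. For anything about how far a bond has come, bond orders are Wiberg bond orders in the IAO basis, at B3LYP-D3(BJ)/def2-SVP.

The group stands on C7. I ask about the carbon-carbon bond at C7 to begin with. By the calculation, the share of its change in bond order that C7-C6 has made at the transition state of the methyl member, 69%, and the share of its change in bond order that C6-C7 has made at the transition state of the hydroxy member, 72%, are about the same. Its length is next, and the calculation finds that C7-C6 at the transition state of the methyl member, 1.74 Å, and C6-C7 at the transition state of the hydroxy member, 1.72 Å, are about the same.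

Then the bond from O5 to C1. O5 is one atom away from the varied group. By the calculation, the share of its change in bond order that O5-C1 has made at the transition state of the methyl member, 20%, and the share of its change in bond order that C1-O5 has made at the transition state of the hydroxy member, 21%, are about the same. For the distance, the calculation finds that C1-O5 at the transition state of the hydroxy member, 2.27 Å, is shorter than O5-C1 at the transition state of the methyl member, 2.33 Å.

How do the two new bonds stand against each other inside each member? The calculation says that at the transition state of the methyl member, C7-C6 is further along than O5-C1. It also says that C6-C7 is further along than C1-O5 at the transition state of the hydroxy member.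

Where on the path does the saddle point lie? According to the calculation, the transition state is central in both members.

One question is left, the end of the step. Both products are four-membered rings holding O5, and they differ only in the group on C7. From the calculation, the reaction energy in electronic energy between the minima at the two ends of the path at ωB97M-V/def2-TZVP//B3LYP-D3(BJ)/def2-SVP in the gas phase for the methyl member, -7.0 kcal/mol, is lower than that for the hydroxy member, 5.7 kcal/mol.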